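In `Clc1ccc([C:8]#[N+:7][S-:6])cc1.C/[CH:1]=[CH:2]\C=O>>C[C@@H:1]1[S:6][N:7]=[C:8](c2ccc(Cl)cc2)[C@@H:2]1C=O` the bonds to make are C8-C2 and S6-C1, and the drawing has none that breaks outright. As drawn, from left to right, this step is a 1,3-dipolar cycloaddition of a nitrile sulfide to an alkene. One partner, `[S-:6][N+:7]#[C:8]c1ccc(Cl)cc1`, is built on a chain of three atoms: S6 carries a formal negative charge, N7 carries a formal positive charge, and N7 is joined to C8 by a triple bond. C8 bears a benzene ring with a chlorine atom para to it. The other partner, `C/[CH:1]=[CH:2]\C=O`, is an unsaturated aldehyde of four carbons. Its double bond runs between C1 and C2. C1 carries a methyl group and one hydrogen, C2 carries the aldehyde group and one hydrogen, and the methyl and aldehyde groups are drawn cis across the double bond. C2-C1 drops to a single bond. C8-N7 is drawn triple in the nitrile sulfide and double in the product, `C[C@@H:1]1[S:6][N:7]=[C:8](c2ccc(Cl)cc2)[C@@H:2]1C=O`. That product is neutral, with a five-membered ring made up of S6, N7, C8, C2 and C1. In it, C1 has four different neighbours: S6, C2, the methyl group and its hydrogen. C2 also has four different neighbours: C8, C1, the aldehyde group and its hydrogen. Both carbons are stereocentres as drawn. No structure was relaxed in a solvent model: each such model acts on the gas-phase geometries as they are; the level is B3LYP-D3(BJ)/def2-SVP throughout, and the kind of energy is electronic; every barrier is taken from the separated molecules. This step's barrier stands at 2.3 kcal/mol in the gas phase and at 5.4 kcal/mol in a conductor-like polarizable continuum model of acetonitrile, a shift of +3.1 kcal/mol with the change of medium. Among the steps counted for the class, 570 in all, a median shift of +2.6 kcal/mol is found, and a span of +1.7 kcal/mol to +4.4 kcal/mol for eight of ten; this step is one of the counted; it lies within that span. If a further step of this class is in question, add 2.6 kcal/mol to its barrier in the gas phase to estimate the one in the conductor-like model of acetonitrile; the margin on that is 1.8 kcal/mol (so far does the span reach from its median); the margin is as wide as the shift scatters in the class and says nothing of a model's accuracy; at 1.8 kcal/mol the margin is over half of the median's 2.6 kcal/mol: the rule says which way the barrier shifts rather than how far. On the present step 2.3 kcal/mol plus 2.6 kcal/mol comes out at 4.9 kcal/mol; computed in the conductor-like model of acetonitrile, the barrier is 5.4 kcal/mol; the two lie 0.5 kcal/mol apart, inside the margin; with nothing added the gap would be 3.1 kcal/mol.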